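Start with what sits on the reacting atoms in `C[S@:4](=O)[O:6][CH2:8][C:7]#[C:2]c1cccnc1>>C[S@:4](=O)(=[O:6])[C:2](c1cccnc1)=[C:7]=[CH2:8]`. S4 carries a methyl group and a doubly bonded oxygen, and it is joined to O6. O6 links it to the methylene carbon C8, C8 is joined to C7, and C7 is triple-bonded to C2, which bears the pyridine ring. So you have a sulfur at one end of the chain and a ring-bearing alkyne carbon at the other.

As drawn, from left to right, this step is a [2,3] rearrangement of a propargyl sulfinate to an allenyl sulfone.

What has to happen? C2-S4 forms and C8-O6 breaks. Compare the two drawings and you see more: C7-C8 rises to a double bond, O6-S4 rises to a double bond, and the triple bond C2-C7 ends up as a double bond. At the transition state the reacting atoms form a ring of five atoms.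

That leaves open questions for you. Does the new bond to sulfur arrive while the old bond to oxygen is still there? Which of the two has come further at the saddle point, and where does that point lie between reactant and product?

One note on terms: by bond order is meant the Wiberg bond order in the IAO basis, by charge the IAO charge, at B3LYP-D3(BJ)/def2-SVP.

Now the saddle point itself, which has a single imaginary frequency of 247i cm-1. Its geometry has lengths of 1.98 Å for C2-S4 and 1.64 Å for C8-O6 at the transition state. For comparison, the two ends of the path have C2-S4 measuring 1.83 Å at the product end of the path and C8-O6 measuring 1.43 Å at the reactant end of the path.

How far has each bond come? C2-S4 has made 80% of its change in bond order at the transition state, and C8-O6 has made 29% of its change in bond order. C2-S4 is further along than C8-O6 at the transition state. And the position of the saddle point? On average the two forming and breaking bonds stand at 55% of their change in bond order at the transition state, and the transition state is central.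

What about the sequence along the path? Along the path C2-S4 changes before C8-O6, and along the path the bonds change in one stage. What moves in the imaginary mode? Of the stretching of the two forming and breaking bonds in the imaginary mode, C8-O6 makes up 88%.

What happens to the charges on the two atoms of the new bond? S4 carries a charge of 1.24 e on S4 at the reactant end of the path, and then a charge of 1.65 e on S4 at the transition state. C2 carries a charge of -0.01 e on C2 at the reactant end of the path, and then a charge of -0.19 e on C2 at the transition state.

So how high is the climb? The setting, unless another is named: enthalpy, ωB97X-D/def2-TZVP//B3LYP-D3(BJ)/def2-SVP, the gas phase; a barrier is measured from the reactant at its lowest located minimum. For this step the calculation gives a barrier of 26.3 kcal/mol at ωB97X-D/def2-TZVP//B3LYP-D3(BJ)/def2-SVP in the gas phase, in enthalpy, above the reactant at its lowest located minimum.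

And where does the step end? Computed, it ends with a reaction energy of -14.6 kcal/mol at ωB97X-D/def2-TZVP//B3LYP-D3(BJ)/def2-SVP in the gas phase, in enthalpy, between the reactant and the product, each at its lowest located minimum.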